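What happens in `C[C:9]1(C)[S:6][CH:8]=[CH:7][CH:5]=[C:2]1Oc1ccccc1>>C[C:9](C)=[C:2](Oc1ccccc1)/[CH:5]=[CH:7]\[CH:8]=[S:6]`, how far along the path does the transition state stand, and how high is the barrier?

The forecaster pictured the whole event as one carbon-sulfur bond stretching, with the pi system reorganizing around it. Before we follow that thought, take the drawing atom by atom, the way you would with a pencil. The ring of `C[C:9]1(C)[S:6][CH:8]=[CH:7][CH:5]=[C:2]1Oc1ccccc1` has six atoms. S6 is bonded to C8 and to C9. C9 is the saturated ring carbon, and it bears two methyl groups. C9 is also bonded to C2, which carries the phenoxy group through its oxygen. The double bonds of the ring are C2-C5 and C7-C8, and C5-C7 is a single bond between them.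

On the other side stands `C[C:9](C)=[C:2](/[CH:5]=[CH:7]\[CH:8]=[S:6])Oc1ccccc1`, an open chain. Here C8 is doubly bonded to sulfur, C9 is doubly bonded to C2 and keeps both methyl groups, and the phenoxy group stays on C2. Nothing enters and nothing leaves, so the two sides are isomers. Going across, S6-C9 breaks. C2-C5 and C7-C8 drop to single bonds. S6-C8, C9-C2 and C5-C7 rise to double bonds. Keep those labels in view; the numbers to come are all attached to them.

As drawn, from left to right, this step is a six-electron ring opening of a 2H-thiopyran, in which the bond from sulfur to the saturated ring carbon breaks, to an open-chain thiocarbonyl compound with a cis middle double bond.

Now back to the forecaster, who had only such a drawing to go on. The forecaster reasoned that the soft carbon-sulfur bond should break more easily than a carbon-oxygen bond in the oxygen analogue. It reasoned as well that the six-electron cycle would offer an allowed, concerted path. The forecaster inferred a figure for the barrier from those two arguments. The forecaster expected S6-C9 to stretch from its normal single-bond value by the transition state. The forecaster assumed that the product would lie uphill of the reactant. The forecaster argued that large, polarizable sulfur would let bonding persist over a long distance. The forecaster concluded that the transition state would stand in the middle of the path.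

Let us turn to the calculation and begin with the geometry, the part you can picture. The saddle point carries a single imaginary frequency of 220i cm-1. Is this one event or several? Along the path the bonds change in one stage.

Next comes the breaking bond. The optimised structures have an S6-C9 distance of 1.86 Å at the reactant end of the path, and then an S6-C9 distance of 2.64 Å at the transition state. The forecast of 2.40 Å for S6-C9 came out 0.24 Å too short.

To see how the electrons are moving, we need a language for them. Bond orders are Wiberg bond orders in the IAO basis and charges are IAO charges, at B3LYP-D3(BJ)/def2-SVP. The path takes the sulfur end of the breaking bond from S6 with a charge of 0.15 e at the reactant end of the path to S6 with a charge of -0.07 e at the transition state. At the carbon end stand C9 with a charge of -0.02 e at the reactant end of the path and C9 with a charge of 0.10 e at the transition state.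

Now look around the ring. The transition state has an S6-C8 bond order of 1.53, a C9-C2 bond order of 1.39 and a C5-C7 bond order of 1.43. Beside them stand a C2-C5 bond order of 1.34 and a C7-C8 bond order of 1.39. The breaking bond itself shows an S6-C9 bond order of 0.29. S6-C9 has covered 73% of the way to its product bond order. The blind forecast that the transition state would be central does not hold: the saddle point is late.

That leaves the energy of the step. The level is ωB97M-V/def2-TZVP//B3LYP-D3(BJ)/def2-SVP in the gas phase and the energies are given in enthalpy, unless something else is named; a barrier is counted from the reactant at its lowest located minimum. The two ends of the step are separated by a reaction energy in enthalpy between the separate, relaxed molecules of the two sides at ωB97M-V/def2-TZVP//B3LYP-D3(BJ)/def2-SVP in the gas phase that comes to 20.1 kcal/mol.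

What does a surrounding medium do to the climb? Going from the gas phase to the SMD (solvation model based on density) continuum model of acetonitrile at B3LYP-D3(BJ)/def2-SVP, in electronic energy, moves the barrier, counted from the reactant at its lowest located minimum, by 0.2 kcal/mol, which counts as about the same. Going from the gas phase to the SMD (solvation model based on density) continuum model of toluene at B3LYP-D3(BJ)/def2-SVP, in electronic energy, moves the barrier, counted from the reactant at its lowest located minimum, by 0.1 kcal/mol, which counts as about the same.

Now the barrier itself, one method after another. With the saddle point and the minima on both sides kept as optimised at B3LYP-D3(BJ)/def2-SVP, the barrier in enthalpy above the reactant at its lowest located minimum in the gas phase comes to 21.5 kcal/mol at B3LYP-D3(BJ)/def2-SVP, 28.2 kcal/mol at M06-2X/6-31G(d), 25.9 kcal/mol at PBE0-D3(BJ)/def2-SVP, 27.2 kcal/mol at PBE0-D3(BJ)/def2-TZVP and 30.6 kcal/mol at ωB97M-V/def2-TZVP. The blind forecast of 27.0 kcal/mol for the barrier in enthalpy above the reactant at its lowest located minimum at ωB97M-V/def2-TZVP//B3LYP-D3(BJ)/def2-SVP in the gas phase came out 3.6 kcal/mol too low.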